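Read the bonds off `CC[N+:1](=[CH2:4])[O-:7].C/[N:2]=[CH:9]/CC(F)(F)F>>CC[N:1]1[CH2:4][N:2](C)[C@@H:9](CC(F)(F)F)[O:7]1`: two have to be made, C4-N2 and O7-C9, and two double bonds have to give way to single bonds, C4-N1 and N2-C9, while no atom leaves either molecule. The step drawn here, read from left to right, is a 1,3-dipolar cycloaddition of a nitrone to an imine.

The nitrone, `[CH2:4]=[N+:1]([O-:7])CC`, is a small molecule. Its carbon end, C4, is a methylene group with two hydrogens, double-bonded to N1. N1 carries the formal positive charge and an ethyl group, and it is bonded to O7, which carries the formal negative charge. The imine, `C/[N:2]=[CH:9]/CC(F)(F)F`, brings N2 and C9, joined by a double bond. N2 bears a methyl group. C9 bears one hydrogen and a methylene group that ends in a trifluoromethyl group, and the methyl group and that side chain are drawn trans across the double bond.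

The two molecules join at both ends of each reacting unit: the methylene carbon C4 bonds to the imine nitrogen N2, and the oxygen O7 bonds to the imine carbon C9. N1-O7 is drawn as a single bond on both sides of the arrow. The product, `CC[N:1]1[CH2:4][N:2](C)[C@@H:9](CC(F)(F)F)[O:7]1`, is a five-membered ring of N1, C4, N2, C9 and O7, and it carries no formal charges. C4 is now a ring methylene group between the two nitrogens, and C9 is a drawn stereocentre holding O7, N2, one hydrogen and the side chain.

Geometries from B3LYP-D3(BJ)/def2-SVP; on them electronic energies in the gas phase, barriers from the separated molecules. +5.0 kcal/mol: by so much this step's barrier moves from B3LYP-D3(BJ)/def2-SVP, 4.6 kcal/mol, to B3LYP-D3(BJ)/def2-TZVP, 9.6 kcal/mol. Its class, 56 steps computed alike, has a median of +5.1 kcal/mol for that change, with eight of ten from +4.1 kcal/mol to +6.5 kcal/mol: this step lies inside that span. The barrier at B3LYP-D3(BJ)/def2-SVP with the class's median added came within 1.4 kcal/mol of the barrier at B3LYP-D3(BJ)/def2-TZVP in eight of ten or more of these steps: allow for as much on a next step of the class. For this step the sum is 9.7 kcal/mol and the barrier at B3LYP-D3(BJ)/def2-TZVP 9.6 kcal/mol: 0.1 kcal/mol apart, within the allowance; taken as it is, the barrier at B3LYP-D3(BJ)/def2-SVP misses that at B3LYP-D3(BJ)/def2-TZVP by 5.0 kcal/mol; this step is itself among the 56 steps counted.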